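Read the left side of `C=[C:5](C)[N@H+:8](C)[O-:6]>>C=[C:5](C)[O:6][NH:8]C` at its reacting atoms: N8 carries a formal plus charge and four groups, namely a hydrogen, a methyl group, the oxygen O6 and the carbon C5. In this step a carbon-oxygen bond forms and a carbon-nitrogen bond breaks; the steps of its class, steps that start from one molecule, taken from a public data set and computed anew, all share this pattern of bonds between the same elements. Membership goes by the changing bonds and by which of them share an atom, not by what else the molecule bears; the largest member has 10 non-hydrogen atoms.

The reactant `C=[C:5](C)[N@H+:8](C)[O-:6]` is one neutral molecule of six non-hydrogen atoms, with its two formal charges on neighbouring atoms. O6 bears the formal minus charge and has N8 as its one neighbour. C5 is a carbon of a carbon-carbon double bond, whose other end is a methylene end; C5 also bears a methyl group, and the whole unit on N8 is an isopropenyl group. That makes C5 an alkene carbon, with no hydrogen on it, attached directly to the charged nitrogen. In the step the isopropenyl group passes from N8 to O6: N8-C5 breaks, C5-O6 forms, and C5 is the atom that the two changing bonds share. In the product `C=[C:5](C)[O:6][NH:8]C` the new bond C5-O6 makes O6 the link between the isopropenyl group and N8, which now has three neighbours and no formal charge, and O6 has lost its formal minus charge as well.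

On geometries from B3LYP-D3(BJ)/def2-SVP throughout: electronic energies in the gas phase, with barriers from the minimum at the reactant end of the path. Between B3LYP-D3(BJ)/def2-SVP and ωB97M-V/def2-TZVP this step's barrier moves by +1.2 kcal/mol: from 33.8 kcal/mol to 35.0 kcal/mol. The 145 steps of its class computed alike show +0.6 kcal/mol in the median for that change, eight of ten between -2.4 kcal/mol and +2.8 kcal/mol: this step lies inside that span. A median move of +0.6 kcal/mol is less than the scatter around it: the allowance counts for more than the median; take the barrier at B3LYP-D3(BJ)/def2-SVP of a next step computed alike and add the median of its class; the barrier at ωB97M-V/def2-TZVP should lie within 3.0 kcal/mol of that: of the steps counted, eight of ten or more bear that out. Left as it stands, this step's 33.8 kcal/mol at B3LYP-D3(BJ)/def2-SVP lies 1.2 kcal/mol from its barrier at ωB97M-V/def2-TZVP; adding the median gives 34.4 kcal/mol and leaves 0.6 kcal/mol: within the allowance. This step is itself among the 145 steps counted.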